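Study note on one step, for rereading later. The reaction as drawn: `C=[C:7](O)[NH:1][C-:5]=[NH2+:4]>>[H]/[N:1]=[C:5](\[C:7](=C)O)[NH2:4]`.

On the left, C7 carries a hydroxyl group and a methylene end, joined to it by a double bond, and its third neighbour is N1. N1 holds one hydrogen and links C7 to C5. C5 has no hydrogen on it and is drawn with a formal negative charge. It is double-bonded to N4, which holds two hydrogens and a formal positive charge.

On the right, C5 has three neighbours: N1, N4 and C7. N1 is double-bonded to C5 and keeps its one hydrogen. N4 is now an amino group with its two hydrogens. C7 keeps its hydroxyl group and its methylene end, and the two formal charges are gone. No hydrogen changes its atom as drawn.

Reading across the arrow: C5-C7 forms and C7-N1 breaks, while C5-N4 drops to a single bond and C5-N1 rises to a double bond. So the carbon fragment with the hydroxyl group moves from N1 to C5. At the transition state, three of the four labelled atoms form a ring, namely C5, C7 and N1, and C5-N4 lies outside it.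

Open questions for this step. Where on the path does the transition state lie? How high is it? Do C5-C7 and C7-N1 change together or one after the other?

Conventions for everything below. Unless something else is named, an energy here is an electronic energy at B3LYP-D3(BJ)/def2-SVP in the gas phase, and a barrier is counted from the minimum at the reactant end of the path. Charges are IAO charges and bond orders are Wiberg bond orders in the IAO basis.

The atom to watch is C7, which is the shared atom of the new bond and the old one. Near the start of the stretch, the place to look is the pair C5-C7 and C7-N1. In the calculation, at 3% of the stretch of the path in which the bonds change the electronic energy at B3LYP-D3(BJ)/def2-SVP in the gas phase is 33.4 kcal/mol above the minimum at the reactant end of the path, with C5-C7 at 2.09 Å (bond order 0.08), C7-N1 at 1.44 Å (0.99).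

Next, the same pair again, in the middle of the stretch, with C7 still the atom to watch. Along the path, at 50% of that stretch the energy is 52.4 kcal/mol, with C5-C7 at 1.62 Å (bond order 0.66), C7-N1 at 1.58 Å (0.73).

At 50% of that stretch the path is not yet at its end: the energy there lies 80.5 kcal/mol above the minimum at the product end of the path. The calculation gives a -28.1 kcal/mol reaction energy in electronic energy between the minima at the two ends of the path at B3LYP-D3(BJ)/def2-SVP in the gas phase.

Where exactly does the transition state lie? The transition state lies at 51% of the stretch of the path in which the bonds change, and judged by how far the bond changes have come, the transition state is central.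

How high is it? The climb comes out as a 52.5 kcal/mol barrier in electronic energy above the minimum at the reactant end of the path at B3LYP-D3(BJ)/def2-SVP in the gas phase. Beside it stands a 54.2 kcal/mol barrier in electronic energy above the minimum at the reactant end of the path at ωB97M-V/def2-TZVP//B3LYP-D3(BJ)/def2-SVP in the gas phase.

That leaves the bond that forms on C7 and the bond that breaks on C7. Do they change together or one after the other? Along the path the bonds change in one stage, and along the path C7-N1 lags behind C5-C7. For the place of each bond on the stretch, C5-C7 is half changed at 40% of the stretch of the path in which the bonds change, and C7-N1 is half changed at 64% of that stretch.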